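Before any barrier is believed, what can the structures themselves establish? The reaction as drawn is `CO[C@@H:2]1[C:6](=O)[CH:9]=[C:4]1c1ccc(Br)cc1>>CO/[CH:2]=[C:4](\c1ccc(Br)cc1)[CH:9]=[C:6]=O`. The ring of the reactant has four members. C2 carries the methoxy group and a hydrogen, and it is bonded to both C6 and C4. C6 is the carbonyl carbon. C4 carries the bromophenyl group and is joined by the ring double bond to C9, which bears a hydrogen.

As drawn, from left to right, this step is an electrocyclic ring opening of a cyclobutenone to a vinylketene.

Setting the two sides against each other, C6-C2 breaks. C6-C9 rises to a double bond, C4-C2 rises to a double bond, and C9-C4 drops to a single bond. The methoxy group remains on C2, the bromophenyl group on C4 and the oxygen on C6.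

What must be pinned down next is where the structures come from. The saddle point and the minima on both sides were optimised at B3LYP-D3(BJ)/def2-SVP, and each other level named here is a single point on those structures. Two questions remain open. How far does the barrier of this step differ from level to level? Does the reaction energy keep its sign at each of them?

For the energies that now enter, barriers are counted from the reactant at its lowest located minimum; unless something else is named they are given in electronic energy, in the gas phase, at B3LYP-D3(BJ)/def2-SVP.

Take the differences before the barriers themselves, beginning with the level that changes the basis set alone. Going from B3LYP-D3(BJ)/def2-SVP to B3LYP-D3(BJ)/def2-TZVP//B3LYP-D3(BJ)/def2-SVP, in electronic energy in the gas phase, lowers the barrier, counted from the reactant at its lowest located minimum, by 1.2 kcal/mol.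

What of a level that changes both the functional and the basis set? Going from B3LYP-D3(BJ)/def2-SVP to M06-2X/6-31G(d)//B3LYP-D3(BJ)/def2-SVP, in electronic energy in the gas phase, raises the barrier, counted from the reactant at its lowest located minimum, by 4.3 kcal/mol.

And a level that keeps the basis set and changes the functional? Going from B3LYP-D3(BJ)/def2-SVP to PBE0-D3(BJ)/def2-SVP//B3LYP-D3(BJ)/def2-SVP, in electronic energy in the gas phase, raises the barrier, counted from the reactant at its lowest located minimum, by 2.4 kcal/mol.

The last level to test changes the functional and shares its basis set with the first test. Going from B3LYP-D3(BJ)/def2-SVP to ωB97M-V/def2-TZVP//B3LYP-D3(BJ)/def2-SVP, in electronic energy in the gas phase, raises the barrier, counted from the reactant at its lowest located minimum, by 3.7 kcal/mol.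

Differences leave the reader asking for the barriers themselves, so here they are in the same sequence. On its own structures, the step has a barrier in electronic energy above the reactant at its lowest located minimum at B3LYP-D3(BJ)/def2-SVP in the gas phase that comes to 21.9 kcal/mol. Beside it stands a barrier in electronic energy above the reactant at its lowest located minimum at B3LYP-D3(BJ)/def2-TZVP//B3LYP-D3(BJ)/def2-SVP in the gas phase that comes to 20.6 kcal/mol. Then comes a barrier in electronic energy above the reactant at its lowest located minimum at M06-2X/6-31G(d)//B3LYP-D3(BJ)/def2-SVP in the gas phase that comes to 26.2 kcal/mol. Next comes a barrier in electronic energy above the reactant at its lowest located minimum at PBE0-D3(BJ)/def2-SVP//B3LYP-D3(BJ)/def2-SVP in the gas phase that comes to 24.3 kcal/mol. The series closes with a barrier in electronic energy above the reactant at its lowest located minimum at ωB97M-V/def2-TZVP//B3LYP-D3(BJ)/def2-SVP in the gas phase that comes to 25.6 kcal/mol.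

That leaves the second question, which asks how the two ends of the step compare in energy. The calculation starts from a reaction energy of -0.7 kcal/mol in electronic energy between the separate, relaxed molecules of the two sides at B3LYP-D3(BJ)/def2-SVP in the gas phase. Beside it stands a reaction energy of -2.3 kcal/mol in electronic energy between the separate, relaxed molecules of the two sides at B3LYP-D3(BJ)/def2-TZVP//B3LYP-D3(BJ)/def2-SVP in the gas phase. Then comes a reaction energy of 1.7 kcal/mol in electronic energy between the separate, relaxed molecules of the two sides at M06-2X/6-31G(d)//B3LYP-D3(BJ)/def2-SVP in the gas phase. Next comes a reaction energy of 3.1 kcal/mol in electronic energy between the separate, relaxed molecules of the two sides at PBE0-D3(BJ)/def2-SVP//B3LYP-D3(BJ)/def2-SVP in the gas phase. The series closes with a reaction energy of 1.3 kcal/mol in electronic energy between the separate, relaxed molecules of the two sides at ωB97M-V/def2-TZVP//B3LYP-D3(BJ)/def2-SVP in the gas phase.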